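The forecaster could see the two drawn structures, the bonds that change, and the method and medium asked for; it could see no number from the calculation. The reactant is `[H]/N=[CH:9]\[C:3](C)=[C:4](\N)O` and the product is `C[C:3](=[C:9]=N)[CH:4](N)O`. Read off the drawings, the job is plain enough. H9 sits on the imine carbon C9 in the reactant and on C4 in the product, and C4 is the carbon that carries both the amino group and the hydroxyl group. C9-H9 breaks and C4-H9 forms. C3, the carbon with the methyl group, lies between the two. C4-C3 drops to a single bond, and C3-C9 rises to a double bond, which leaves C9 doubly bonded on both sides in the product. The reacting atoms H9, C9, C3 and C4 make up a ring of four at the saddle point.

The forecaster reasoned that a hydrogen shift through such a small ring is disfavoured by symmetry. It pictured a hydrogen held to both end carbons by weak and bent bonds, and it argued that this alone should make the climb very large. The forecaster thought the amino and hydroxyl groups would make C4 a poor place for the hydrogen to land. It expected only some relief from polar character at the saddle point. The forecaster judged that the product would give up the conjugation of the reactant, so that the transition state should look like the product. It therefore expected the new bond to C4 to be the shorter of the two partial bonds, and it guessed that both would be stretched.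

Now the geometry. The saddle point of the calculation has C4-H9 at 1.54 Å and C9-H9 at 1.43 Å at the transition state. The guess that the new bond to C4 would be the shorter of the two does not hold. For what goes on inside those bonds, the charges are IAO charges and the bond orders are of Wiberg's kind, in the IAO basis, at B3LYP-D3(BJ)/def2-SVP on the data set's geometries. The hydrogen is held by C4-H9 with a bond order of 0.38 at the transition state and C9-H9 with a bond order of 0.45. In the carbon skeleton the calculation gives C3-C9 with a bond order of 1.52 and C4-C3 with a bond order of 1.06. As a share of the whole change, the two forming and breaking bonds have made 46% of their change in bond order on average. The calculation also gives H9 with a charge of -0.01 e.

Next the heights. For all of them, energies are given in electronic energy at B3LYP-D3/TZVP in the gas phase, unless something else is named, and a barrier is counted from the reactant as the data set optimised it on its own. The energies are the RGD1 data set's own, at B3LYP-D3/TZVP; the set assigned the saddle point to this reaction with a trained classifier and reports no path followed from it at a DFT level; bond orders and charges are ours, at B3LYP-D3(BJ)/def2-SVP on the data set's geometries. The calculation gives a barrier of 65.6 kcal/mol in electronic energy at B3LYP-D3/TZVP in the gas phase (above the reactant as the data set optimised it on its own). Between the two sides it gives a reaction energy of 14.2 kcal/mol in electronic energy at B3LYP-D3/TZVP in the gas phase (between the molecules of the two sides, each as the data set optimised it on its own). For the back reaction that leaves a reverse barrier of 51.4 kcal/mol in electronic energy at B3LYP-D3/TZVP in the gas phase (above the product as the data set optimised it on its own).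

That leaves the guesses, one at a time. On the height of the climb, the blind forecast of 66.0 kcal/mol for the barrier in electronic energy at B3LYP-D3/TZVP in the gas phase (above the reactant as the data set optimised it on its own) came out 0.4 kcal/mol too high, which counts as a hit. On the forming bond, the blind forecast of 1.44 Å for C4-H9 at the transition state came out 0.10 Å too short, which counts as a hit. On the breaking bond, the forecast of 1.52 Å for C9-H9 came out 0.09 Å too long, which counts as a hit. On where the saddle point stands between the two sides, the blind forecast that the transition state would be late does not hold: the transition state is central.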